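Here is today's step on the board: `C/[CH:2]=[S+:7]/[O-:4].CC(=O)[C:5]#[CH:6]>>CC(=O)[C:5]1=[CH:6][C@@H:2](C)[S:7][O:4]1`. Which bonds have to be made, and which broken? You make C2-C6 and O4-C5, and you break nothing outright: C2-S7 drops to a single bond and C6-C5 drops to a double bond.

Now read the partners one at a time. On the left you have `C/[CH:2]=[S+:7]/[O-:4]`: C2 carries a methyl group and a hydrogen, it is double-bonded to S7, and S7 carries O4. As drawn, S7 bears a formal plus charge and O4 a formal minus charge. The other partner, `[CH:6]#[C:5]C(C)=O`, is a terminal alkyne: C6 carries a hydrogen, C5 carries the acetyl group, and a triple bond joins these two carbons.

What reaches what? Look at the two ends of the chain C2, S7, O4. C2 ends up attached to C6, the carbon with the hydrogen, and O4 ends up attached to C5, the carbon with the acetyl group. Both new bonds belong to this one step.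

Where does that leave you in `CC(=O)[C:5]1=[CH:6][C@@H:2](C)[S:7][O:4]1`? Walk round the product and you pass C5, C6, C2, S7 and O4 and arrive back at C5, so the drawn ring has five members. The acetyl group stays on C5, and a double bond now joins C5 and C6. C2 carries a methyl group, a hydrogen, S7 and C6, four different groups, so it is a stereocentre, and the drawing gives it one configuration. S7 and O4 are neutral as drawn.

And the transition state? At the saddle point the reacting atoms form a ring of five atoms. How high is that saddle point?

Energies are electronic, at B3LYP-D3(BJ)/def2-SVP; the barrier is counted from the complex of the two partners; each number in a solvent rests on single points at the gas-phase geometries and is set against the gas phase; 0.5 kcal/mol or less counts as about the same. For this ring closure the calculation finds a barrier of 16.6 kcal/mol in the gas phase. The carbonyl of the acetyl group is drawn the same on both sides of the arrow. For acetonitrile, the conductor-like model lowers the barrier by 1.8 kcal/mol; SMD lowers it by 2.7 kcal/mol. For toluene, the conductor-like model lowers the barrier by 0.9 kcal/mol; SMD lowers it by 1.7 kcal/mol. The methyl group on C2 keeps its place on both sides of the arrow. Acetonitrile leaves the barrier 0.9 kcal/mol below where toluene leaves it, both in the conductor-like model. Charges are IAO charges. The labelled atoms are C2, S7 and O4 of the chain and C5 and C6 of the alkyne: C2-C6 and O4-C5 form at them, C2-S7 drops to a single bond, C6-C5 drops to a double bond, and S7-O4 is drawn single on both sides. Signs aside, the labelled atoms bear 0.35 e less charge at the transition state than at the reactant end of the path. In every 100 steps computed alike whose labelled atoms bear over 0.10 e less charge, signs aside, at the transition state, acetonitrile in the conductor-like model lowers the barrier in 31, raises it in 33 and leaves it about the same in 36: this step belongs to the 31 with the lower barrier; in SMD acetonitrile lowers this step's barrier. This step's gas-phase barrier is better taken from ωB97M-V/def2-TZVP, which on the same geometries gives 24.0 kcal/mol.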